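Read from the drawing, the reaction `C/[CH:6]=[CH:2]/[CH:5]=[CH:4]\[C:9](c1ccoc1)=[C:7]=O>>C[C@H:6]1[CH:2]=[CH:5][CH:4]=[C:9](c2ccoc2)[C:7]1=O` puts a methyl group on C6, which also bears one hydrogen, and a furan ring, bonded through one of its ring carbons, on C9. C4, C5 and C2 each bear one hydrogen and no other group. The reactant is an open-chain ketene: C7 carries the oxygen by a double bond and is doubly bonded to C9 as well. C9 is joined by a single bond to C4, where a diene begins that runs through C5 and C2 to C6. The one new bond joins the two ends of this chain: C7-C6 forms, between the central carbon of the ketene and the end carbon of the diene. Along the chain, C7-C9 drops to a single bond, C9-C4 rises to a double bond, C4-C5 drops to a single bond, C5-C2 rises to a double bond and C2-C6 drops to a single bond. The product is a cyclic ketone with a new six-membered carbon ring. In it C6 is a stereocentre with four single bonds, and C7 bears the ketone oxygen between C6 and C9.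

We have computed 33 reactions of this reaction's class ourselves and counted them into a card (a summary in numbers, counted over reactions of one class); as drawn, each of them is a six-electron ring closure of a dienylketene to a cyclohexa-2,4-dienone; they all start from a dienylketene with an (E) methyl group on the diene's end carbon and a group on the ketene's outer carbon. The setting: electronic energy, ωB97M-V/def2-TZVP//B3LYP-D3(BJ)/def2-SVP, the gas phase; a barrier is measured from the minimum at the reactant end of the path. The card's barriers: median 8.9 kcal/mol; eight in ten from 4.7 kcal/mol to 10.9 kcal/mol. The card checks itself: one member is left out and estimated by the median of the rest, and so each in turn; the mean miss is 1.6 kcal/mol, and for 67% of the members the estimate comes within two kcal/mol. Without this reaction in the count the card's median, its estimate, is 9.0 kcal/mol. Computed for this reaction itself, the barrier is 7.7 kcal/mol. The range of eight in ten of the card's barriers has this one inside it. By 1.3 kcal/mol the estimate is too high: a miss about as large as the card's mean error, 1.6 kcal/mol. At the saddle point, for C7-C6 the card's middle eight tenths run from 2.16 Å to 2.32 Å, the card's estimate is 2.23 Å, the calculated length 2.26 Å.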